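`CC(C)Oc1cccc[c:6]1-[c:7]1[n:2][o:8][c:9](=O)[o:3]1`

The question is how high the barrier of this step stands, how long C6-C7 and N2-O8 are at the transition state, and where that transition state lies between the two ends of the path. The forecaster saw the structures, the bonds that change, the level and the medium, and it saw no number of the calculation.

The step as drawn is `CC(C)Oc1cccc[c:6]1-[c:7]1[n:2][o:8][c:9](=O)[o:3]1>>CC(C)Oc1cccc[c:6]1[N:2]=[C:7]=[O:3].O=[C:9]=[O:8]`. The step drawn here, read from left to right, is a loss of carbon dioxide from a dioxazolone to an isocyanate (the Lossen type). In the reactant, a five-membered ring of C7, N2, O8, C9 and O3 carries an exocyclic oxygen on C9, and an aryl ring is joined to C7 through C6. The aryl ring bears an isopropoxy group on the carbon next to C6. One new bond forms, C6-N2. Three bonds break: C6-C7, N2-O8 and C9-O3. The products are an aryl isocyanate, in which N2 carries the aryl ring and C7 stands between N2 and O3, and carbon dioxide, made of C9 with O8 and the exocyclic oxygen.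

From these structures alone the forecaster reasoned that N2-O8 was the weakest link of the ring. That bond should therefore be the most advanced coordinate at the transition state, stretched past a single bond. The forecaster argued that the ortho alkoxy substituent would make the aryl ring a good migrating group. The migrating carbon should supply electron density to N2 as N2-O8 stretches, and that should lower the barrier. The aryl shift should then begin before N2-O8 has broken completely, so C6-C7 should be only partly stretched at the transition state. Loss of carbon dioxide should lie between these two extremes. The forecaster guessed a figure for the barrier from this reasoning, and it concluded that the transition state should sit roughly midway between reactant and products.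

The calculation now takes over. The level is B3LYP-D3(BJ)/def2-TZVP//B3LYP-D3(BJ)/def2-SVP in the gas phase and the energies are given in electronic energy, unless something else is named; a barrier is counted from the minimum at the reactant end of the path. How high is the barrier? On the geometries optimised at B3LYP-D3(BJ)/def2-SVP, the saddle point's and those of the minima on both sides, the barrier in electronic energy above the minimum at the reactant end of the path in the gas phase comes to 38.1 kcal/mol at B3LYP-D3(BJ)/def2-SVP, 37.4 kcal/mol at B3LYP/6-31G(d), 43.9 kcal/mol at M06-2X/6-311+G(d,p), 45.3 kcal/mol at PBE0-D3(BJ)/def2-SVP and 34.0 kcal/mol at B3LYP-D3(BJ)/def2-TZVP. The blind forecast of 36.0 kcal/mol for the barrier in electronic energy above the minimum at the reactant end of the path at B3LYP-D3(BJ)/def2-TZVP//B3LYP-D3(BJ)/def2-SVP in the gas phase came out 2.0 kcal/mol too high, which counts as a hit. For the step as a whole, the calculation has a reaction energy in electronic energy between the minima at the two ends of the path at B3LYP-D3(BJ)/def2-TZVP//B3LYP-D3(BJ)/def2-SVP in the gas phase that comes to -51.5 kcal/mol. The continuum solvents come next. Going from the gas phase to the SMD (solvation model based on density) continuum model of acetonitrile at B3LYP-D3(BJ)/def2-SVP, in electronic energy, lowers the barrier, counted from the reactant at its lowest located minimum, by 1.5 kcal/mol. Going from the gas phase to the SMD (solvation model based on density) continuum model of toluene at B3LYP-D3(BJ)/def2-SVP, in electronic energy, moves the barrier, counted from the reactant at its lowest located minimum, by 0.7 kcal/mol, which counts as about the same.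

Now the geometry, beginning with the bond that ties the aryl ring to the five-membered ring. The optimised structures have a C6-C7 distance of 1.46 Å at the reactant end of the path and a C6-C7 distance of 1.52 Å at the transition state. The forecast of 1.72 Å for C6-C7 came out 0.20 Å too long. The bond between nitrogen and oxygen in the ring is the other one to look at. Here the path runs from an N2-O8 distance of 1.41 Å at the reactant end of the path to an N2-O8 distance of 1.97 Å at the transition state. The forecast of 1.95 Å for N2-O8 came out 0.02 Å too short, which counts as a hit.

Two bonds remain. The ring bond between C9 and O3 goes from a C9-O3 distance of 1.38 Å at the reactant end of the path to a C9-O3 distance of 1.99 Å at the transition state. The new bond to nitrogen stands at a C6-N2 distance of 2.10 Å, and the path ends with a C6-N2 distance of 1.39 Å at the product end of the path.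

The charges are IAO charges and the bond orders are of Wiberg's kind, in the IAO basis, at B3LYP-D3(BJ)/def2-SVP. The bonds at the aryl carbon appear as C6-N2 with a bond order of 0.21 at the transition state and C6-C7 with a bond order of 0.85. The two bonds being broken inside the ring appear as N2-O8 with a bond order of 0.33 and C9-O3 with a bond order of 0.28. C7-O3 is a double bond in the isocyanate, and O8-C9 is a double bond in carbon dioxide. The saddle point has C7-O3 with a bond order of 1.45 and O8-C9 with a bond order of 1.64. The charge on O3 is the next thing to compare. The calculation sets O3 with a charge of -0.29 e at the reactant end of the path beside O3 with a charge of -0.44 e at the transition state.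

How far has each of the four bonds come? N2-O8 stands at 67% of its change in bond order, and C9-O3 stands at 72% of its change in bond order. C6-N2 stands at 19% of its change in bond order, and C6-C7 stands at 20% of its change in bond order. On average the four forming and breaking bonds stand at 44% of their change in bond order. The blind forecast that the transition state would be central holds: this is a central transition state.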